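Which bonds change when this amine gives off ethane?

Let us read the drawing together: `C=C[CH:7](C)[NH:8][CH:1](O)[CH2:6]C>>C=C/[C:7](C)=[NH+:8]\[CH-:1]O.C[CH3:6]`. A class means here the same pattern of bonds that form, break or change their order, between the same elements; its members are steps of two public data sets, computed anew.

The reactant is a secondary amine with no ring. N8 bears one hydrogen and two carbon substituents, and each of those carbons is a reacting atom. C1 carries a hydroxyl group, one hydrogen and an ethyl group. The methylene end of that ethyl group is C6, which bears two hydrogens and a methyl group of its own. On the other side of the nitrogen, C7 carries a vinyl group, a methyl group and the hydrogen H7. The molecule has one carbon-carbon double bond, at the end of the vinyl group, and it is drawn unchanged on the product side.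

Now count the changes in the drawing. Two bonds break in this step, C1-C6 and C7-H7. One bond forms, C6-H7. So the ethyl group leaves C1, and its methylene end C6 picks up H7 from the other carbon on the nitrogen.

Two molecules stand on the product side. One is ethane, whose new bond is C6-H7. The other is neutral overall and carries two formal charges on neighbouring atoms. Its nitrogen bears the positive charge, keeps its one hydrogen and now has a double bond to the carbon with the vinyl and methyl groups. Its C1 bears the negative charge, along with the hydroxyl group and one hydrogen.

Geometries from B3LYP-D3(BJ)/def2-SVP; on them electronic energies in the gas phase, barriers from the minimum at the reactant end of the path. At B3LYP/def2-SVP this step's barrier is 73.5 kcal/mol, at B3LYP-D3(BJ)/def2-SVP 72.8 kcal/mol: a move by -0.7 kcal/mol. In its class, 79 steps computed alike, the same change comes to -0.2 kcal/mol in the median and to between -0.6 kcal/mol and +0.7 kcal/mol in eight of ten: this step lies under the lower end of that span. A small median move, -0.2 kcal/mol: what counts on a next step of this class computed alike is the allowance, 0.9 kcal/mol around the barrier at B3LYP/def2-SVP with the median added: it held in eight of ten or more of these steps. This step's own sum, 73.3 kcal/mol, misses its barrier at B3LYP-D3(BJ)/def2-SVP by 0.5 kcal/mol: within the allowance; that allowance is the span's longer side: a step can lie beyond the nearer end of the span and within the allowance; without the median added the miss is 0.7 kcal/mol; this step is one of the 79 steps counted. On the same geometries the more reliable ωB97M-V/def2-TZVP gives this step a barrier of 82.5 kcal/mol.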